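The bonds to make and break are what we write on the board, next to the step itself: `CC(C)=[C:9]=[O:1].C[C:2](Cl)=[C:7]=O>>CC(C)=[C:9]1[O:1][C:7](=O)[C@@:2]1(C)Cl`. C2-C9 forms, and C7-O1 forms. C2-C7 drops to a single bond, and C9-O1 drops to a single bond. The step drawn here, read from left to right, is a [2+2] cycloaddition of two ketenes to a 4-alkylidene beta-lactone (the diketene type).

Let us read the two sides slowly. In `CC(C)=[C:9]=[O:1]`, C9 is bonded to O1 and to a carbon carrying two methyl groups. In `C[C:2](Cl)=[C:7]=O`, C7 is bonded to an oxygen and to C2, and C2 carries a methyl group and a chlorine. In `CC(C)=[C:9]1[O:1][C:7](=O)[C@@:2]1(C)Cl`, C2, C7, O1 and C9 make up a four-membered ring. C7 keeps its oxygen as a carbonyl group outside the ring, C9 keeps its double bond to the carbon with the two methyl groups, and C2 is a stereocentre carrying the methyl group and the chlorine.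

We work at B3LYP-D3(BJ)/def2-SVP, in gas phase: the saddle point and the minima on both sides were optimised there, and every other level we name is a single point on those structures. How high does the saddle point stand above the separated ketenes at that level? How much energy does the whole step release? And what numbers do the other levels give on the structures we already hold?

Energies are given in electronic energy at B3LYP-D3(BJ)/def2-SVP in the gas phase, unless something else is named, and a barrier is counted from the separated molecules. For the climb to the saddle point, the calculation gives a barrier of 18.2 kcal/mol in electronic energy above the separated molecules at B3LYP-D3(BJ)/def2-SVP in the gas phase. For the whole step, from the two ketenes to the ring, we write a -39.1 kcal/mol reaction energy in electronic energy between the separate, relaxed molecules of the two sides at B3LYP-D3(BJ)/def2-SVP in the gas phase.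

Now we leave the structures alone and change the level. Next on the board is PBE0-D3(BJ)/def2-TZVP, taken as a single point. What does the climb come to now? We write a barrier of 18.6 kcal/mol in electronic energy above the separated molecules at PBE0-D3(BJ)/def2-TZVP//B3LYP-D3(BJ)/def2-SVP in the gas phase. Going from B3LYP-D3(BJ)/def2-SVP to PBE0-D3(BJ)/def2-TZVP//B3LYP-D3(BJ)/def2-SVP, in electronic energy in the gas phase, moves the barrier, counted from the separated molecules, by 0.5 kcal/mol, which counts as about the same. The whole step now comes to a -41.2 kcal/mol reaction energy in electronic energy between the separate, relaxed molecules of the two sides at PBE0-D3(BJ)/def2-TZVP//B3LYP-D3(BJ)/def2-SVP in the gas phase.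

One more level goes on the board, again as a single point. What do the whole step and the climb come to here? The whole step stands at a -39.0 kcal/mol reaction energy in electronic energy between the separate, relaxed molecules of the two sides at ωB97X-D/6-311+G(d,p)//B3LYP-D3(BJ)/def2-SVP in the gas phase. The climb to the saddle point comes to a barrier of 23.4 kcal/mol in electronic energy above the separated molecules at ωB97X-D/6-311+G(d,p)//B3LYP-D3(BJ)/def2-SVP in the gas phase. Going from B3LYP-D3(BJ)/def2-SVP to ωB97X-D/6-311+G(d,p)//B3LYP-D3(BJ)/def2-SVP, in electronic energy in the gas phase, raises the barrier, counted from the separated molecules, by 5.2 kcal/mol.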